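A: How high is the barrier for this ring to move?

B: Start at the drawing. `c1(N2CCC(CC2)C(OC)=O)[c:8]([n:1]c2ccc([N+](=O)[O-])cc2n1)[N:9]1[CH2:5][CH2:3][CH:7]([CH2:6][CH2:2]1)[C:4](=O)OC` A quinoxaline carries a nitro group on its benzene ring, and a piperidine sits on each of the neighbouring carbons of its pyrazine ring. Each piperidine holds a methyl ester on the carbon across the ring from its nitrogen.

A: What supplied the numbers?

B: Both geometries and energies stem from OrbMol v2, a neural network potential.

A: And what does the ring do?

B: What happens here is a piperidine ring moving out of its chair. The moving ring runs C6-C2-N9-C5-C3-C7 and closes through C7-C6. N9 is bonded to C8, which stands beside N1, and C7 carries the ester through C4.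

A: Was there a forecast?

B: The forecaster saw only the drawing and the motion, and began from the usual climb of a saturated ring from chair over a crest to a twist-boat. N9 was taken to be flattened by the electron-poor, nitro-bearing ring system, which promised a softer torsional profile and a slightly lower crest. The forecaster then noted that the neighbouring piperidine forced N9 to turn out of the aromatic plane, leaving conjugation partial and giving the moving ring contacts near C2 and C5, and that took back a little of the gain. The start looked like the poorer chair, with C4 axial on C7 and syn-axial to hydrogens on C2 and C5, and that trimmed both the barrier and the end energy as counted from it. In the twist-boat the ester seemed able to relax into a pseudo-equatorial place and shed that strain. The forecast therefore settled on a barrier a bit below the cyclohexane value and a twist-boat moderately above the start.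

A: Which shapes did the calculation find?

B: A chair stands at the start and a twist-boat at the end. The chair is the one in which C4 on C7 is axial. A chair with an axial group need not be the lower of the ring's two chairs.

A: And the energies?

B: Gas-phase electronic energy is meant, measured from the first minimum. The path crosses a barrier of 8.6 kcal/mol. The path was followed from one starting conformer. For the barrier the guess came to 9.5 kcal/mol, 0.9 kcal/mol too high.

A: Where does the path end?

B: The end lies 3.5 kcal/mol above the start. The guess for end minus start, 4.0 kcal/mol, came out 0.5 kcal/mol too high. That leaves a barrier of 5.1 kcal/mol for the way back.

A: Which reference stands behind those energies?

B: The potential was built to copy ωB97M-V in def2-TZVPD.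

A: What do the atoms do along the path?

B: The total pucker of the ring is 0.56 Å in the chair, 0.56 Å at the transition state and 0.78 Å in the twist-boat. At the transition state the twist about N9-C8 (zero when flat) comes to about 20°. The group joined through C4-C7 turns as well.

A: What stays uncomputed?

B: Other ways out of this chair, and the other chair, were not computed.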